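`C=[C:5]=[CH:1][CH:4](C)[C:6](C)(C)[CH3:3]`

Which bonds have to be made and broken, C5-H3, C3-H3 and C6-C4 among them, in the step `C=[C:5]=[CH:1][CH:4](C)[C:6](C)(C)[CH3:3]>>C[C:6](C)=[CH2:3].C=[CH:5]/[CH:1]=[CH:4]/C`? The bonds that change in this step: a carbon-hydrogen bond forms, a carbon-carbon bond breaks, a carbon-hydrogen bond breaks, two carbon-carbon single bonds become double bonds and a carbon-carbon double bond becomes a single bond; the members of its class, steps that start from one molecule, drawn from two public data sets and recomputed here, share this pattern. For the class it counts which bonds change and which of them share an atom, nothing else in the molecule; no member has more than 10 non-hydrogen atoms.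

C5-H3 forms, while C3-H3 and C6-C4 break. H3 starts on C3 and ends on C5. The reactant is a single open-chain allene. Its central carbon, C5, is double-bonded to a methylene end and to C1, and C1 bears one hydrogen and is joined to C4. C4 bears one hydrogen and a methyl group and is joined to C6. C6 is a quaternary carbon, with C3 and two further methyl groups on it. C3 is itself a methyl carbon, and H3 is one of its three hydrogens. At the saddle point the reacting atoms C5, H3, C3, C6, C4 and C1 form a ring of six atoms. The products are two separate molecules, an alkene and a diene. In the alkene, C6-C3 rises to a double bond, which leaves C3 a methylene end. In the diene, C4-C1 rises to a double bond and C1-C5 drops to a single bond, with C5 now bearing the former H3 and the methyl group on C4 drawn trans to C5 across C4-C1.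

The two barriers told here count from the minimum at the reactant end of the path; in this class one molecule passes through the saddle point; all at B3LYP-D3(BJ)/def2-SVP in the gas phase, the geometries and harmonic frequencies too. To the electronic barrier is added the change in zero-point energy, the energy that a molecule's vibrations keep even at absolute zero. For this step the calculation gives 50.1 kcal/mol in electronic energy and 45.8 kcal/mol with zero-point energy: its correction is -4.3 kcal/mol. 41 steps of the class are counted: their median correction is -4.3 kcal/mol, and four of five run from -5.2 kcal/mol to -3.6 kcal/mol; this step's correction lies inside that range. A margin of 0.9 kcal/mol around the electronic barrier less 4.3 kcal/mol took in at least four in five of these steps: keep it for a further step. 50.1 kcal/mol less 4.3 kcal/mol leaves 45.8 kcal/mol; computed: 45.8 kcal/mol; the gap, 0.0 kcal/mol, lies inside the margin. On the same geometries the more reliable ωB97M-V/def2-TZVP gives this step an electronic barrier of 59.4 kcal/mol.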